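What exactly changes, atom by atom, when this peracid meets this alkene, and how high is the barrier of the step?

Let us begin with the drawing and the groups it puts on each reacting atom: `O=C/[CH:2]=[CH:4]/C(F)(F)F.FC(F)(F)[C:6](=[O:10])[O:8][OH:9]>>O=C[C@@H:2]1[C@@H:4](C(F)(F)F)[O:9]1.FC(F)(F)[C:6]([OH:10])=[O:8]`.

The step drawn here, read from left to right, is an epoxidation of an alkene by a peracid (the Prilezhaev reaction).

Start with the alkene. Its double bond joins C2 and C4. C2 bears one hydrogen and the aldehyde group, whose carbonyl stands directly next to the double bond. C4 bears one hydrogen and the trifluoromethyl group, with its three fluorines on the carbon next to C4. The aldehyde group and the trifluoromethyl group are drawn trans across the double bond, and each alkene carbon carries exactly one hydrogen and one carbon group.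

Now the peracid. A second trifluoromethyl group sits on C6, and C6 carries a double bond to O10 and a single bond to O8. O8 is joined to O9 by a single bond between two oxygens, and O9 bears H9, the hydrogen of the peracid.

Next, count the changes as drawn: three bonds form and two break. O9 is the atom to watch. It leaves the peracid and joins the alkene: C2-O9 forms and C4-O9 forms, while O9-O8 breaks and O9-H9 breaks. Between the alkene carbons, C2-C4 drops to a single bond. H9 finds a new partner on the same molecule that O9 has left: H9-O10 forms. At C6 the two carbon-oxygen bonds exchange their orders: O8-C6 rises to a double bond, and C6-O10 drops to a single bond.

What is new on the right of the arrow is a three-membered ring of C2, C4 and O9, the epoxide `O=C[C@H:2]1[O:9][C@@H:4]1C(F)(F)F`, with the aldehyde group on C2 and the trifluoromethyl group on C4, and beside it the carboxylic acid `[O:8]=[C:6]([OH:10])C(F)(F)F`, with the former H9 on O10.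

In this class two molecules meet at the saddle point; level, geometries and harmonic frequencies: B3LYP-D3(BJ)/def2-SVP; ideal gases, 298.15 K, 1 atm each; barriers count from the separated molecules.

A Gibbs free energy of activation adds to the electronic barrier the changes in zero-point energy, thermal enthalpy and, times minus the temperature, entropy.

The barrier goes from 14.1 kcal/mol in electronic energy to 25.2 kcal/mol in free energy: by +11.1 kcal/mol.

By itself the entropy term is +11.5 kcal/mol: two molecules that moved freely are one unit at the saddle point, and that motion is now vibration.

177 reactions counted for the class: a median correction of +10.8 kcal/mol, four in five between +10.2 kcal/mol and +11.8 kcal/mol; here it lies inside that range.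

What to try on a further reaction of the class: add 10.8 kcal/mol, allow a margin of 1.0 kcal/mol; at least four cases in five stayed inside that.

For this reaction the sum is 24.9 kcal/mol, the computed barrier 25.2 kcal/mol: a gap of 0.3 kcal/mol, inside the margin.

How often such an estimate holds was counted on some computed cases of the class; for further cases it may hold less often.

B3LYP-D3(BJ)/def2-SVP puts this step's electronic barrier too low. On the same geometries ωB97M-V/def2-TZVP gives this step an electronic barrier of 27.1 kcal/mol, though it may overshoot there.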